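I start with what is drawn. The first molecule is `CS(=O)(=O)[N:3]=[N+:1]=[N-:5]`. N3 carries the methylsulfonyl group. N1 stands in the middle of the three nitrogens and bears the formal plus charge. N5 is the open end and bears the formal minus charge. The second molecule is `Fc1ccc([C:4]#[CH:6])cc1`. C4 carries the fluorophenyl ring. C6 carries a hydrogen.

I have a fork. The two ends of the azide differ, and so do the two ends of the alkyne, so two pairings exist.

The first pairing is `CS(=O)(=O)[N:3]=[N+:1]=[N-:5].Fc1ccc([C:4]#[CH:6])cc1>>CS(=O)(=O)[n:3]1[n:1][n:5][c:4](-c2ccc(F)cc2)[cH:6]1`. Here N3-C6 forms and N5-C4 forms. C4 ends up bonded to the terminal nitrogen N5, and the product is `CS(=O)(=O)[n:3]1[cH:6][c:4](-c2ccc(F)cc2)[n:5][n:1]1`. This is the substituted carbon at terminal nitrogen path. In this product N3 is bonded to C6, which carries the hydrogen.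

The second pairing is `CS(=O)(=O)[N:3]=[N+:1]=[N-:5].Fc1ccc([C:4]#[CH:6])cc1>>CS(=O)(=O)[n:3]1[n:1][n:5][cH:6][c:4]1-c1ccc(F)cc1`. Here N3-C4 forms and N5-C6 forms. C4 ends up bonded to the substituted nitrogen N3, and the product is `CS(=O)(=O)[n:3]1[n:1][n:5][cH:6][c:4]1-c1ccc(F)cc1`. This is the substituted carbon at substituted nitrogen path. In this product N3 is bonded to C4, which carries the fluorophenyl ring. Each product is a five-membered ring of three nitrogens and two carbons.

Which pairing should have the lower barrier? The forecaster reasoned from the structures alone. The forecaster reasoned that the sulfonyl group would pull electron density out of the three nitrogens. It reasoned that the azide would then be the electrophilic partner and the alkyne the nucleophilic one. The forecaster expected the decisive orbital interaction to run from the filled alkyne orbital to the empty azide orbital. The filled orbital should be polarised toward C6. The forecaster reasoned that the aryl ring would share density with C4 and leave C6 as the nucleophilic end. The forecaster mistakenly took the empty orbital to have its largest coefficient on N3; in an azide that orbital is larger on the terminal nitrogen, N5. On that mistaken premise, matching the large coefficients would pair N3 with C6 and N5 with C4. The forecaster argued from the same premise that the other pairing would be mismatched. It argued that N3 on C4 would also set the sulfonyl group directly beside the aryl ring and force the transition state to twist. The forecaster expected that the substituted carbon at terminal nitrogen path would have the lower barrier.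

The level is ωB97M-V/def2-TZVP//B3LYP-D3(BJ)/def2-SVP in the gas phase and the energies are given in electronic energy, unless something else is named; a barrier is counted from the separated molecules. For the two barriers, the blind forecast that the substituted carbon at terminal nitrogen path would have the lower barrier does not hold: the barrier in electronic energy above the separated molecules at ωB97M-V/def2-TZVP//B3LYP-D3(BJ)/def2-SVP in the gas phase on the substituted carbon at substituted nitrogen path, 20.3 kcal/mol, and that on the substituted carbon at terminal nitrogen path, 21.0 kcal/mol, are about the same.

I take the gap next. The barrier in electronic energy above the separated molecules at ωB97M-V/def2-TZVP//B3LYP-D3(BJ)/def2-SVP in the gas phase of the substituted carbon at terminal nitrogen path and that of the substituted carbon at substituted nitrogen path lie 0.7 kcal/mol apart, which counts as about the same. On the verdict, the substituted carbon at substituted nitrogen path and the substituted carbon at terminal nitrogen path lie too close to name a winner.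

What do the two transition states look like? The bond orders are of Wiberg's kind, in the IAO basis, at B3LYP-D3(BJ)/def2-SVP. I begin with the substituted carbon at terminal nitrogen path. N3-C6 has covered 23% of the way to its product bond order at the transition state of the substituted carbon at terminal nitrogen path, and N5-C4 has covered 22% of the way to its product bond order. N3-C6 and N5-C4 are about equally far along at the transition state of the substituted carbon at terminal nitrogen path.

Now I turn to the substituted carbon at substituted nitrogen path. N3-C4 has covered 17% of the way to its product bond order at the transition state of the substituted carbon at substituted nitrogen path, and N5-C6 has covered 28% of the way to its product bond order.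

I set the two paths side by side. The mean share of their change in bond order that the two forming bonds have made at the transition state of the substituted carbon at substituted nitrogen path, 23%, and that at the transition state of the substituted carbon at terminal nitrogen path, 22%, are about the same. Now I ask how evenly the two new bonds share the work. The synchronicity at the transition state of the substituted carbon at substituted nitrogen path, 0.76, is smaller than that at the transition state of the substituted carbon at terminal nitrogen path, 0.98.

Where on the path do the saddle points stand? The transition state is early in both paths.

Two comparisons remain. I take the products now. The reaction energy in electronic energy between the separate, relaxed molecules of the two sides at ωB97M-V/def2-TZVP//B3LYP-D3(BJ)/def2-SVP in the gas phase on the substituted carbon at substituted nitrogen path, -63.5 kcal/mol, is higher than that on the substituted carbon at terminal nitrogen path, -66.5 kcal/mol. I close with one further pair of barriers. The barrier in electronic energy above the separated molecules at B3LYP-D3(BJ)/def2-SVP in the gas phase on the substituted carbon at terminal nitrogen path, 14.9 kcal/mol, is higher than that on the substituted carbon at substituted nitrogen path, 12.3 kcal/mol.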